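`CC(=O)[N:1]1[CH2:7][CH:4]=[C:8]1CC(C)C`

Notes on one saddle point and the several numbers that all get called its barrier. Start from the drawing. The reactant holds a four-membered ring made of one nitrogen and three carbons, with one double bond in the ring. N1 carries the acetyl group and is bonded in the ring to C7 and C8. C8 carries the isobutyl group and is double-bonded to C4. C7 is a methylene, bonded to N1 and C4, and C4 has one hydrogen.

The step as drawn: `CC(=O)[N:1]1[CH2:7][CH:4]=[C:8]1CC(C)C>>CC(=O)/[N:1]=[C:8](\CC(C)C)[CH:4]=[CH2:7]`.

As drawn, from left to right, this step is a ring opening of N-acyl-2-azetines to N-acyl-1-azadienes.

Now compare the two sides atom by atom. N1-C7 breaks, and the ring opens. N1-C8 rises to a double bond. C4-C7 rises to a double bond. C8-C4 drops to a single bond. The acetyl group stays on N1 and the isobutyl group stays on C8. The product is an open chain: a carbon-nitrogen double bond joined through C8-C4 to a terminal carbon-carbon double bond.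

That leaves the questions. How high does the saddle point stand above the ring? What does that height become at each kind of energy? And where does the path end relative to the reactant?

Convention for these notes: energies are given in electronic energy at ωB97M-V/def2-TZVP//B3LYP-D3(BJ)/def2-SVP in the gas phase and a barrier is counted from the reactant at its lowest located minimum, unless something else is named.

The ring opening has a barrier of 38.5 kcal/mol at ωB97M-V/def2-TZVP//B3LYP-D3(BJ)/def2-SVP in the gas phase, in electronic energy, above the reactant at its lowest located minimum. Every other kind below starts from this one.

Next rung of the ladder: the step has a barrier of 36.9 kcal/mol at ωB97M-V/def2-TZVP//B3LYP-D3(BJ)/def2-SVP in the gas phase, in electronic energy with zero-point energy, above the reactant at its lowest located minimum. As a shift, at B3LYP-D3(BJ)/def2-SVP in the gas phase, electronic energy with zero-point energy in place of electronic energy lowers the barrier, counted from the reactant at its lowest located minimum, by 1.6 kcal/mol. Note for later: read the level inside each shift before setting it beside a barrier.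

Enthalpy is the third kind, and here the step has a barrier of 36.7 kcal/mol at ωB97M-V/def2-TZVP//B3LYP-D3(BJ)/def2-SVP in the gas phase, in enthalpy, above the reactant at its lowest located minimum. As a shift, at B3LYP-D3(BJ)/def2-SVP in the gas phase, enthalpy in place of electronic energy lowers the barrier, counted from the reactant at its lowest located minimum, by 1.8 kcal/mol.

Free energy comes next, and the ring opening has a barrier of 38.9 kcal/mol at ωB97M-V/def2-TZVP//B3LYP-D3(BJ)/def2-SVP in the gas phase, in free energy (harmonic, 1 atm), above the reactant at its lowest located minimum. As a shift, at B3LYP-D3(BJ)/def2-SVP in the gas phase, free energy (harmonic, 1 atm) in place of electronic energy moves the barrier, counted from the reactant at its lowest located minimum, by 0.4 kcal/mol: the two values count as about the same.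

The treatment of the low modes is the next switch, which gives a barrier of 37.8 kcal/mol at ωB97M-V/def2-TZVP//B3LYP-D3(BJ)/def2-SVP in the gas phase, in free energy (low modes after Grimme, 1 atm), above the reactant at its lowest located minimum. Beside it, at B3LYP-D3(BJ)/def2-SVP in the gas phase, free energy (low modes after Grimme, 1 atm) in place of electronic energy moves the barrier, counted from the reactant at its lowest located minimum, by 0.7 kcal/mol: the two values count as about the same.

The standard state is the fixed reference, a pressure for a gas and a concentration for a dissolved species, at which the free energy of each species is quoted. On the concentration reference, the step has a barrier of 38.9 kcal/mol at ωB97M-V/def2-TZVP//B3LYP-D3(BJ)/def2-SVP in the gas phase, in free energy (harmonic, 1 M), above the reactant at its lowest located minimum. With the other treatment of the low modes, the ring opening has a barrier of 37.8 kcal/mol at ωB97M-V/def2-TZVP//B3LYP-D3(BJ)/def2-SVP in the gas phase, in free energy (low modes after Grimme, 1 M), above the reactant at its lowest located minimum.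

Last question: where does the step lead?

The ring opening shows a reaction energy of -8.6 kcal/mol at B3LYP-D3(BJ)/def2-SVP in the gas phase, in electronic energy, between the minima at the two ends of the path.

The step ends with a reaction energy of -8.3 kcal/mol at ωB97M-V/def2-TZVP//B3LYP-D3(BJ)/def2-SVP in the gas phase, in electronic energy, between the minima at the two ends of the path.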